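I start at the reactant end, with both molecules still whole. One is `C[N-:9][N+:7]#[C:2]C(F)(F)F`. It is a chain of three reacting atoms: C2, then N7, then N9. C2 carries the trifluoromethyl group. N7 bears the formal positive charge and is drawn with a triple bond to C2. N9 bears the formal negative charge and a methyl group. The other molecule is `CO[C:4]#[CH:3]`. It is an alkyne. C4 carries the methoxy group, C3 carries a hydrogen.

Now the product, `CO[c:4]1[n:9](C)[n:7][c:2](C(F)(F)F)[cH:3]1`. It is a ring of five atoms as drawn. I trace it: C4, N9, N7, C2, C3, and back to C4. That tells me what has to happen. C2-C3 forms. N9-C4 forms. The methoxy carbon ends up next to the methylated nitrogen, and the carbon with the hydrogen next to the carbon with the trifluoromethyl group. The triple bond of the alkyne is drawn as a ring bond in the product, and so is the C2-N7 triple bond. I note that and move on.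

My questions are these. Where do the two ends of the chain stand against the alkyne at the start of the stretch in which the bonds change? How high is the barrier? Where on the path does the transition state lie? Do the two new bonds change together or one after the other?

I need conventions before any number. For what comes next, by bond order is meant the Wiberg bond order in the IAO basis. Also, energies are given in electronic energy at B3LYP-D3(BJ)/def2-SVP in the gas phase, unless something else is named, and a barrier is counted from the complex of the two partners.

I look at the two gaps between the partners, one at the carbon end of the chain and one at the nitrogen end. In the calculation, at 3% of the stretch of the path in which the bonds change the electronic energy at B3LYP-D3(BJ)/def2-SVP in the gas phase is 8.6 kcal/mol above the complex of the two partners, with C2-C3 at 2.63 Å (bond order 0.08), N9-C4 at 2.56 Å (0.07).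

Next, the top of the path. The reacting atoms form a ring of five atoms there. The climb comes out as a barrier in electronic energy above the complex of the two partners at B3LYP-D3(BJ)/def2-SVP in the gas phase that comes to 10.0 kcal/mol. Beside it stands a barrier in electronic energy above the complex of the two partners at ωB97M-V/def2-TZVP//B3LYP-D3(BJ)/def2-SVP in the gas phase that comes to 12.1 kcal/mol. As for its place, the transition state comes at 19% of the stretch of the path in which the bonds change.

I go past the top and on toward the product end. What I want to see there is the same pair of contacts again, with their lengths and bond orders, and the energy that goes with them. The computed path shows that at 75% of the stretch of the path in which the bonds change the electronic energy at B3LYP-D3(BJ)/def2-SVP in the gas phase is 51.5 kcal/mol below the complex of the two partners, with C2-C3 at 1.74 Å (bond order 1.00), N9-C4 at 1.70 Å (0.89).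

One question is still open, the one on sequence. I have two new bonds at the two ends of one chain, and I want the order of their change over the whole path. On this the calculation finds that along the path C2-C3 and N9-C4 change together.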